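The methoxycarbonyl member: `CC[C:2]#[N+:1][CH2-:6].COC(=O)[CH:3]=[CH2:7]>>CC[C:2]1=[N:1][CH2:6][C@@H:3](C(=O)OC)[CH2:7]1`. The cyanomethyl member: `CC[C:2]#[N+:1][CH2-:6].N#CC[CH:3]=[CH2:7]>>CC[C:2]1=[N:1][CH2:6][C@H:3](CC#N)[CH2:7]1`. The pair shown is made of two reactions of a single class: each time, from left to right as drawn, a 1,3-dipolar cycloaddition of a nitrile ylide to an alkene.

Both members start from one and the same nitrile ylide on the left-hand side: an ethyl group stands on C2, C2 is triply bonded to N1, and N1 is singly bonded to the methylene carbon C6. N1 carries a formal positive charge, C6 a formal negative one. Its partner in each member is an alkene with the double bond C7-C3, in which C7 is a terminal methylene carbon and C3 bears the one substituent. The right-hand side of each member is a single molecule with a five-membered ring of C2, N1, C6, C3 and C7. Two bonds are new there: C2-C7 forms, and C6-C3 forms. C7-C3 drops to a single bond, the triple bond between C2 and N1 is a double bond in the ring, and the formal charges on N1 and C6 are gone. The one changed group is the substituent on C3. In the methoxycarbonyl member a carbonyl carbon is bonded to C3; in the cyanomethyl member a methylene carbon carrying the cyano group is bonded there. On both sides of each reaction this group stands directly on C3, itself an atom whose bonds change.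

What is compared throughout is the electronic reaction energy in the gas phase; right-hand side less left-hand side, taken between the separate, relaxed molecules of the two sides: that is either member's reaction energy; a difference of 1.0 kcal/mol or less is too close to call; above that, the lower reaction energy is the more negative or less positive one; the four numbers rest on the structures optimised at B3LYP-D3(BJ)/def2-SVP. The methoxycarbonyl member has a reaction energy of -72.1 kcal/mol at B3LYP-D3(BJ)/def2-SVP, the cyanomethyl member one of -73.7 kcal/mol: a difference of 1.6 kcal/mol, and the cyanomethyl member lies lower. For the reaction energy at B3LYP-D3(BJ)/def2-TZVP the calculation returns -67.0 kcal/mol for the methoxycarbonyl member and -68.7 kcal/mol for the cyanomethyl member; the two differ by 1.7 kcal/mol, with the cyanomethyl member the lower. Run the cyanomethyl member's reaction forwards and the methoxycarbonyl member's backwards, on paper: the energy of that exchange is the cyanomethyl member's reaction energy less the methoxycarbonyl member's. As the level changes, the methoxycarbonyl member's reaction energy shifts by +5.1 kcal/mol, the cyanomethyl member's by +5.0 kcal/mol; the difference was -1.6 kcal/mol and becomes -1.7 kcal/mol: a change of 0.1 kcal/mol. In this class, where 328 pairs of 315 reactions are counted, this change of level shifts a reaction energy by 5.0 kcal/mol and the difference within a pair by 0.5 kcal/mol, median sizes; in eight pairs out of ten the difference changes by at most 1.1 kcal/mol; of 225 pairs with a lower member at B3LYP-D3(BJ)/def2-SVP, that member is still the lower at B3LYP-D3(BJ)/def2-TZVP in 195, the other one in none, and the call is too close in 30; this pair is one of the pairs counted for the class. Given a further pair from this class, take the difference at B3LYP-D3(BJ)/def2-TZVP to be its value at B3LYP-D3(BJ)/def2-SVP: within 1.1 kcal/mol of that value eight times out of ten; the ranking is kept in 195 of 225 ranked pairs; one reaction energy alone shifts by 5.0 kcal/mol in the median, at least double the 0.5 kcal/mol of a difference; whether either level is right in itself, these counts do not say. This pair: a change of 0.1 kcal/mol in the difference, within the 1.1 kcal/mol that covers eight pairs in ten; at B3LYP-D3(BJ)/def2-SVP as at B3LYP-D3(BJ)/def2-TZVP, the lower reaction energy belongs to the cyanomethyl member.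

How often such an estimate holds was counted on some computed cases of the class; for further cases it may hold less often.

The reaction energies are better taken from ωB97M-V/def2-TZVP, which on the same geometries gives -78.8 kcal/mol for the methoxycarbonyl member and -79.9 kcal/mol for the cyanomethyl member.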